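Exam question: what happens, bond by bond, along the path of the step `N#C[C:1]1=[C:3](c2ccco2)[C@H:5]2O[C@@H:8]1[CH:7]=[CH:4]2>>N#C[C:1]#[C:3]c1ccco1.o1[cH:5][cH:4][cH:7][cH:8]1`, and how high is its barrier?

C1 carries the cyano group and C3 carries a furyl group, and these two carbons are joined by a double bond. C3 is bonded to C5, and C1 is bonded to C8. C5 and C8 each carry one hydrogen and the oxygen bridge. C5 is also bonded to C4, C8 is also bonded to C7, and C4 and C7 share the second double bond of the bicycle. C5-C3 and C8-C1 are the two bonds that break. On the right-hand side of the drawing, C5, C4, C7, C8 and the oxygen form a furan: C5-C4 rises to a double bond, C7-C8 rises to a double bond and C4-C7 drops to a single bond. C1 and C3 leave in the alkyne, with C1-C3 drawn as a triple bond.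

The step drawn here, read from left to right, is a retro-Diels-Alder loss of an alkyne from a 7-oxanorbornadiene to a furan.

From these structures one would expect both bonds to break through a single transition state with no intermediate. The forecaster pictured a path in one stage. The forecaster reasoned that the cyano group on C1 would take up the electron density developing there. C8-C1 should then stretch ahead of C5-C3. The forecaster argued that forming the furan should make the step strongly downhill. Such a step should keep the transition state from lying late, and the forecaster judged its position central. The forecaster expected the gain of the furan ring to lower the transition state. The cyano and furyl groups were expected to conjugate with the forming triple bond and to ease the barrier as well.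

Now to the calculation. Unless something else is named, an energy here is an electronic energy at B3LYP-D3(BJ)/def2-SVP in the gas phase and a barrier is counted from the minimum at the reactant end of the path. By bond order is meant the Wiberg bond order in the IAO basis.

The atoms to watch are C5, C3, C8 and C1. Once 2% of the stretch of the path in which the bonds change lies behind, the electronic energy at B3LYP-D3(BJ)/def2-SVP in the gas phase has come to 8.7 kcal/mol above the minimum at the reactant end of the path; C5-C3 measures 1.61 Å (bond order 0.91), C8-C1 measures 1.68 Å (0.86).

Where does the transition state lie? The transition state lies at 46% of the stretch of the path in which the bonds change. The blind forecast that the transition state would be central does not hold: judged by how far the bond changes have come, the transition state is late.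

How high is the barrier? The calculation puts it at a barrier of 39.9 kcal/mol at ωB97M-V/def2-TZVP//B3LYP-D3(BJ)/def2-SVP in the gas phase, in electronic energy, above the minimum at the reactant end of the path. Beside it stands a barrier of 32.6 kcal/mol at B3LYP-D3(BJ)/def2-SVP in the gas phase, in electronic energy, above the minimum at the reactant end of the path. The blind forecast of 28.0 kcal/mol for the barrier in electronic energy above the minimum at the reactant end of the path at B3LYP-D3(BJ)/def2-SVP in the gas phase came out 4.6 kcal/mol too low.

On the sequence of the two bond changes, the blind forecast that C8-C1 would change before C5-C3 along the path has the numbers leaning its way: they put C8-C1 ahead, though not by enough on every measure for a firm call. The forecast that the path would run in one stage holds: the path runs in one stage.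

C5-C3 and C8-C1 are the bonds to read once more on the far side of the saddle point. Once 96% of the stretch of the path in which the bonds change lies behind, the electronic energy at B3LYP-D3(BJ)/def2-SVP in the gas phase has come to 21.3 kcal/mol above the minimum at the reactant end of the path; C5-C3 measures 2.62 Å (bond order 0.07), C8-C1 measures 2.77 Å (0.05).

The point at 96% of that stretch is not the path's end: its energy stands 9.4 kcal/mol above the minimum at the product end of the path. The calculation gives a reaction energy of 11.9 kcal/mol at B3LYP-D3(BJ)/def2-SVP in the gas phase, in electronic energy, between the minima at the two ends of the path. The forecast that the step would be strongly downhill does not hold at this level: between these minima the step is uphill.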